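Notes to self, starting from the drawing: `CCC(=O)[C:2]([CH2:7][O:5][CH:3]=[CH2:8])=[CH2:1]>>CCC(=O)[C:2](=[CH2:7])[CH2:1][CH2:8][CH:3]=[O:5]`. The propanoyl group, a ketone, sits on C2, one of the reacting atoms. C2 also carries the terminal methylene C1 through a double bond and the methylene C7 through a single bond. C7 is tied to O5, and O5 carries the vinyl unit, with C3 double-bonded to the end carbon C8. No group other than the propanoyl group is attached to this chain of reacting atoms. Read along it: C1, C2, C7, O5, C3, C8. Joining the two ends closes a ring of six atoms.

What has to happen: C8-C1 forms and O5-C7 breaks. In the same step C3-O5 rises to a double bond, C7-C2 rises to a double bond, C8-C3 drops to a single bond and C2-C1 drops to a single bond.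

The fork is not in the bonds, as both paths make and break exactly these. It lies in the shape of the transition state. The paths are called chair and boat, after the way the six atoms of the ring lie at the saddle point: as in the chair form or the boat form of cyclohexane.

The forecaster reasoned that the chair would keep the forming and breaking bonds staggered. The forecaster argued that the boat would stack the two three-atom fragments over one another and bring extra repulsion. The forecaster thought that an open chain would leave nothing to force the boat. The forecaster reasoned that the propanoyl group on C2 would bring no preference for the boat. The forecaster expected that the ketone would lower the barrier in both shapes and that the gap would stay near the intrinsic one between chair and boat. The forecaster judged that the extra substituent would widen that gap a little. The forecaster expected that the chair path would have the lower barrier.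

Before any energy, the convention: the level is ωB97M-V/def2-TZVP//B3LYP-D3(BJ)/def2-SVP in the gas phase and the energies are given in electronic energy, unless something else is named; a barrier is counted from the reactant at its lowest located minimum. As to the order of the two paths, the blind forecast that the chair path would have the lower barrier holds: the barrier in electronic energy above the reactant at its lowest located minimum at ωB97M-V/def2-TZVP//B3LYP-D3(BJ)/def2-SVP in the gas phase on the boat path, 35.6 kcal/mol, is higher than that on the chair path, 31.0 kcal/mol. The blind forecast of 6.0 kcal/mol for the gap by which the chair path would lie below the other, both barriers taken in electronic energy above the reactant at its lowest located minimum at ωB97M-V/def2-TZVP//B3LYP-D3(BJ)/def2-SVP in the gas phase, came out 1.4 kcal/mol too large, which counts as a hit.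

In the calculation, the chair path is favoured over the boat path, of the paths computed. Put as one computed gap, the barrier in electronic energy above the reactant at its lowest located minimum at ωB97M-V/def2-TZVP//B3LYP-D3(BJ)/def2-SVP in the gas phase of the boat path lies 4.6 kcal/mol above that of the chair path.

Now the far end of both paths. Each arrives at `[CH2:7]=[C:2]([CH2:1][CH2:8][CH:3]=[O:5])C(=O)CC`, with the new aldehyde group at C3, the ketone still on C2 and C7 now a terminal methylene. For the overall energy change, the reaction energy in electronic energy between the separate, relaxed molecules of the two sides at ωB97M-V/def2-TZVP//B3LYP-D3(BJ)/def2-SVP in the gas phase on the chair path, -17.5 kcal/mol, and that on the boat path, -17.5 kcal/mol, are about the same.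

Next question: how far along the path does each saddle point stand, and what sets one apart from the other? The conventions for charge and bond order come in here: charges are IAO charges and bond orders are Wiberg bond orders in the IAO basis, at B3LYP-D3(BJ)/def2-SVP. On position, the transition state is central in both paths. Going around the ring, the calculation reports that the two paths are about the same in the mean share of their change in bond order that the two forming and breaking bonds have made, the charge on O5, the charge on C7, the charge on C1 and the synchronicity, all at the transition state.

Where to look then? C8 is the vinyl end that bonds to C1, the atom to check next. At that atom, the charge on C8 at the chair transition state, -0.30 e, is more positive than that at the boat transition state, -0.34 e.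

One more look at the two barriers, from the geometry stage of the calculation: the barrier in electronic energy above the reactant at its lowest located minimum at B3LYP-D3(BJ)/def2-SVP in the gas phase on the boat path, 30.8 kcal/mol, is higher than that on the chair path, 27.0 kcal/mol.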